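In the reactant `C#C[C@H:5]([CH:2]=[CH2:1])[CH2:3][CH:9]=[CH2:6]`, the saturated carbon C5 carries three groups: an ethynyl group, the vinyl group made of C2 and C1, and the allyl arm that starts at C3 and runs through C9 to the methylene end C6. The product `C#C/[CH:5]=[CH:2]\[CH2:1][CH2:6][CH:9]=[CH2:3]` shows what must happen. C5-C3 breaks, and C1-C6 forms. C2-C5 rises to a double bond, as does C3-C9. C1-C2 drops to a single bond, as does C9-C6. The six reacting carbons form a ring at the transition state, in the boat shape.

The forecaster reasoned that a boat arrangement of the two three-carbon fragments should cost extra energy over a chair. It reasoned further that the ethynyl group on C5 could delocalize developing radical character at the end of the breaking bond, so that the barrier should come down again relative to an unsubstituted diene. For the reaction energy, the forecaster expected a gain from the triple bond standing next to the new double bond in the product, and it expected a further gain from the added substituent on that double bond. The forecaster thought that the loss of the branched centre and the cis geometry of the enyne would take some of this back.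

A convention is needed at this point: barriers are counted from the reactant at its lowest located minimum; unless something else is named they are given in electronic energy, in the gas phase, at ωB97M-V/def2-TZVP//B3LYP-D3(BJ)/def2-SVP. For the boat saddle point the calculation gives a 43.9 kcal/mol barrier in electronic energy above the reactant at its lowest located minimum at ωB97M-V/def2-TZVP//B3LYP-D3(BJ)/def2-SVP in the gas phase. On the height of the barrier, the blind forecast of 38.0 kcal/mol for the barrier in electronic energy above the reactant at its lowest located minimum at ωB97M-V/def2-TZVP//B3LYP-D3(BJ)/def2-SVP in the gas phase came out 5.9 kcal/mol too low. On the balance between the two sides, the blind forecast of -4.0 kcal/mol for the reaction energy in electronic energy between the separate, relaxed molecules of the two sides at ωB97M-V/def2-TZVP//B3LYP-D3(BJ)/def2-SVP in the gas phase came out 0.1 kcal/mol too high, which counts as a hit.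

The same saddle point can be quoted in other kinds of energy. Zero-point energy is the vibrational energy that a molecule keeps even in its lowest vibrational state. According to the calculation, going from electronic energy to electronic energy with zero-point energy lowers the barrier by 1.4 kcal/mol. Thermal terms come next, and going from electronic energy to enthalpy lowers the barrier by 1.8 kcal/mol. With the entropy term included, the calculation gives a 43.6 kcal/mol barrier in free energy (harmonic, 1 atm) above the reactant at its lowest located minimum at ωB97M-V/def2-TZVP//B3LYP-D3(BJ)/def2-SVP in the gas phase. With the other treatment of the low modes, going from electronic energy to free energy (low modes after Grimme, 1 atm) moves the barrier by 0.6 kcal/mol, which counts as about the same. At the other standard state the calculation gives a 43.2 kcal/mol barrier in free energy (low modes after Grimme, 1 M) above the reactant at its lowest located minimum at ωB97M-V/def2-TZVP//B3LYP-D3(BJ)/def2-SVP in the gas phase.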